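Look at the drawing with me: `CCC[NH2+:7][BH3-:1].N#CC[N:2]=[CH2:8]>>CCC[NH:7][BH2:1].N#CC[NH:2][CH3:8]`. What sits on the reacting atoms? A propyl chain sits on N7, and a methylene carrying the cyano group sits on N2. As drawn, from left to right, this step is a transfer of two hydrogens from an amine borane to an imine.

Take the left side. You have the amine borane, in which N7 bears H7 and a second hydrogen and carries a formal positive charge, while B1 bears H1 and two further hydrogens and carries a formal negative charge. Beside it stands the imine, with N2 double-bonded to C8, a methylene end with two hydrogens. And the right side? One molecule carries no formal charge: N7 holds one hydrogen, and B1 holds two. The other is a neutral amine, where N2 bears the former H7 and C8 is a methyl group that includes H1. Which bonds are new? H7-N2 and H1-C8 form. Which are gone? H7-N7 and B1-H1 break. And the link between the imine's two reacting atoms? C8-N2 drops to a single bond.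

The geometries come from B3LYP-D3(BJ)/def2-SVP and stay the same at both levels; by reaction energy is meant the difference between the separate, relaxed molecules of the two sides; the energies are electronic, in the gas phase. From M06-2X/def2-TZVP to ωB97M-V/def2-TZVP this step's reaction energy goes from -34.2 kcal/mol to -32.7 kcal/mol; the shift is +1.5 kcal/mol. Within the class, over 127 counted steps, the same change of level shifts the reaction energy by +1.2 kcal/mol in the median, by +0.8 kcal/mol to +1.6 kcal/mol in eight of ten; among those counted, this step lies inside that span. Given a further step of the class, the reaction energy at ωB97M-V/def2-TZVP is estimated as the one at M06-2X/def2-TZVP plus 1.2 kcal/mol; the margin is 0.4 kcal/mol, that span's farthest reach from its median; what the margin covers is the shift's spread among the counted steps, not the error of either level. Applied to this step, the rule turns -34.2 kcal/mol into -33.0 kcal/mol (plus 1.2 kcal/mol); the value computed at ωB97M-V/def2-TZVP is -32.7 kcal/mol; the difference, 0.3 kcal/mol, is inside the margin.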